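`COCc1cccc([C:4]#[N+:3][S-:7])c1.Br[C:9]#[CH:1]`

What does each reacting atom carry in this step, and which bonds change between those atoms? In the first reactant, C4 carries a benzene ring with a methoxymethyl group meta to C4. C4 is triple-bonded to N3, which bears the formal plus charge, and N3 is bonded to S7, which bears the formal minus charge. In the second reactant, C9 carries bromine and C1 carries hydrogen, and a triple bond joins these two carbons. The reaction as drawn is `COCc1cccc([C:4]#[N+:3][S-:7])c1.Br[C:9]#[CH:1]>>COCc1cccc(-[c:4]2[n:3][s:7][cH:1][c:9]2Br)c1`. As drawn, from left to right, this step is a 1,3-dipolar cycloaddition of a nitrile sulfide to an alkyne. Two bonds form, C4-C9 and S7-C1. C4-N3 drops to a double bond in the drawn product, and C9-C1 likewise drops to a double bond. N3 and S7 carry no formal charge in the product. The two alkyne carbons differ in what they carry, so two orientations can be drawn. The one drawn here joins the bromine-bearing C9 to the aryl-bearing C4, and the hydrogen-bearing C1 to S7. The product contains a five-membered ring of three carbons, one nitrogen and one sulfur. Read round that ring, its atoms are C4, N3, S7, C1 and C9. Every barrier is taken from the separated molecules; every structure stays as optimised in the gas phase; a solvent model changes the energy alone; the barriers told here are electronic energies, all at B3LYP-D3(BJ)/def2-SVP. This step has a barrier of 7.2 kcal/mol in the gas phase and one of 8.4 kcal/mol in a conductor-like polarizable continuum model of toluene, a shift of +1.2 kcal/mol with the change of medium. Looking at all 413 counted steps of this class, this change of medium moves the barrier by +1.3 kcal/mol in the median; +1.0 kcal/mol to +2.0 kcal/mol covers eight of ten steps; this step, itself counted, lies within that span. Should a further step of the class come up, the barrier in the conductor-like model of toluene is estimated as the one in the gas phase plus 1.3 kcal/mol, plus or minus 0.7 kcal/mol, the farthest that the span runs from its median; that margin is on the change of medium alone; with 0.7 kcal/mol of margin on 1.3 kcal/mol, eight cases of ten share the sign of the shift, while its size runs from +1.0 kcal/mol to +2.0 kcal/mol. On the present step 7.2 kcal/mol plus 1.3 kcal/mol comes out at 8.5 kcal/mol; the calculation in the conductor-like model of toluene gives 8.4 kcal/mol; the gap, 0.1 kcal/mol, lies inside the margin; the barrier in the gas phase, left as it is, lies 1.2 kcal/mol from the value computed in the conductor-like model of toluene.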